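I start with the drawing: `CO/[CH:6]=[CH:9]/[CH:1]=[CH2:5].FC[CH:7]=[O:8]>>CO[C@H:6]1[CH:9]=[CH:1][CH2:5][O:8][C@H:7]1CF`. C6 carries the methoxy group and is one end of the diene. C5 is the other end, a plain methylene end. C7 is the carbonyl carbon, and it carries the fluoromethyl group. O8 is the carbonyl oxygen. I pair the ends now: C6 meets C7, and C5 meets O8. C6-C7 forms. C5-O8 forms. C9-C1 rises to a double bond. C6-C9 drops to a single bond. C1-C5 drops to a single bond. C7-O8 drops to a single bond. The product is a ring of six atoms, with the methoxy group on C6 and the fluoromethyl group on the neighbouring C7.

As drawn, from left to right, this step is a hetero-Diels-Alder reaction of a diene with a heterodienophile.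

Now the structures behind the energies. The saddle point and the minima on both sides were optimised at B3LYP-D3(BJ)/def2-SVP. Each other level here is a single point on those structures. At the saddle point the reacting atoms form a ring of six atoms, and the shape is endo.

What is open? How high is the barrier at the geometry's own level? How far from that number does each other level stand, and in which direction? What happens to the reaction energy from level to level?

I fix my terms: the setting, unless another is named: electronic energy, B3LYP-D3(BJ)/def2-SVP, the gas phase, with a barrier measured from the separated molecules. For the climb, the calculation gives a barrier of 20.0 kcal/mol in electronic energy above the separated molecules at B3LYP-D3(BJ)/def2-SVP in the gas phase. For the step as a whole, I note a -21.3 kcal/mol reaction energy in electronic energy between the separate, relaxed molecules of the two sides at B3LYP-D3(BJ)/def2-SVP in the gas phase.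

With the basis set unchanged, the step has a barrier of 18.0 kcal/mol in electronic energy above the separated molecules at PBE0-D3(BJ)/def2-SVP//B3LYP-D3(BJ)/def2-SVP in the gas phase. Its two sides are separated by a -28.7 kcal/mol reaction energy in electronic energy between the separate, relaxed molecules of the two sides at PBE0-D3(BJ)/def2-SVP//B3LYP-D3(BJ)/def2-SVP in the gas phase. For this saddle point, from B3LYP-D3(BJ)/def2-SVP to PBE0-D3(BJ)/def2-SVP//B3LYP-D3(BJ)/def2-SVP the barrier, counted from the separated molecules, falls by 2.0 kcal/mol; both barriers are in electronic energy in the gas phase.

I keep that basis set once again, and the step now has a barrier of 23.8 kcal/mol in electronic energy above the separated molecules at ωB97X-D/def2-SVP//B3LYP-D3(BJ)/def2-SVP in the gas phase. Its two sides are separated by a -26.3 kcal/mol reaction energy in electronic energy between the separate, relaxed molecules of the two sides at ωB97X-D/def2-SVP//B3LYP-D3(BJ)/def2-SVP in the gas phase. On the same structures, from B3LYP-D3(BJ)/def2-SVP to ωB97X-D/def2-SVP//B3LYP-D3(BJ)/def2-SVP the barrier, counted from the separated molecules, rises by 3.8 kcal/mol; both barriers are in electronic energy in the gas phase.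

I change the basis set for the final level, and the calculation arrives at a barrier of 26.8 kcal/mol in electronic energy above the separated molecules at ωB97M-V/def2-TZVP//B3LYP-D3(BJ)/def2-SVP in the gas phase. Its two sides are separated by a -21.8 kcal/mol reaction energy in electronic energy between the separate, relaxed molecules of the two sides at ωB97M-V/def2-TZVP//B3LYP-D3(BJ)/def2-SVP in the gas phase. For this final level, from B3LYP-D3(BJ)/def2-SVP to ωB97M-V/def2-TZVP//B3LYP-D3(BJ)/def2-SVP the barrier, counted from the separated molecules, rises by 6.8 kcal/mol; both barriers are in electronic energy in the gas phase.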